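The forecaster saw the structures, the bonds that change, the level and the medium. It saw no number of the calculation. I start where it started, with the drawing.

Here is the step: `Cl[c:2]1o[cH:4][cH:8][cH:5]1.c1coc(C[CH:9]=[O:3])c1>>Cl[C@:2]12O[C@H:4]([CH:8]=[CH:5]1)[O:3][C@H:9]2Cc1ccco1`.

As drawn, from left to right, this step is a hetero-Diels-Alder reaction of a diene with a heterodienophile.

Partner A is `Cl[c:2]1[cH:5][cH:8][cH:4]o1`, which bears C2, C4, C5 and C8, and partner B is `[O:3]=[CH:9]Cc1ccco1`, which bears O3 and C9.

I read the atoms first. C2 carries the chlorine. C2 and C4 are the two ring carbons beside the ring oxygen. C9 is the aldehyde carbon and O3 is its oxygen. C9 hangs on a methylene group, and that group is joined to a second furan ring.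

Now the bonds. Two bonds form, C2-C9 and C4-O3. C9-O3 drops to a single bond. C2-C5 and C8-C4 drop to single bonds, and C5-C8 rises to a double bond. The ring oxygen ends up as a bridge between C2 and C4.

What did the forecaster make of this? The forecaster reasoned that the furan ring must surrender its stabilization and that an aldehyde with no acid is a weak partner. The forecaster concluded that this pairing should pay for both in its barrier. The forecaster pictured the furan terminus attacking the carbonyl carbon. It expected C2-C9 to be the tighter contact at the transition state and C4-O3 to stay long. It reasoned that a step close to thermoneutral should place the transition state near the middle of the path.

That is the forecast. I move to the calculation, and I take the energy next. For the ground rules, the level is M06-2X/def2-TZVP//B3LYP-D3(BJ)/def2-SVP in the gas phase, the energies are given in electronic energy and a barrier is counted from the separated molecules, unless something else is named.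

I price the deformation of the two molecules now. The 29.3 kcal/mol of electronic energy to distort partner A, the 18.9 kcal/mol of electronic energy to distort partner B and the electronic interaction energy of -25.7 kcal/mol between them add up to the barrier of 22.5 kcal/mol in electronic energy above the separated molecules at B3LYP-D3(BJ)/def2-SVP in the gas phase.

Next I want the height of the step itself. The calculation arrives at a barrier of 25.5 kcal/mol in electronic energy above the separated molecules at M06-2X/def2-TZVP//B3LYP-D3(BJ)/def2-SVP in the gas phase. The blind forecast of 29.0 kcal/mol for the barrier in electronic energy above the separated molecules at M06-2X/def2-TZVP//B3LYP-D3(BJ)/def2-SVP in the gas phase lies 3.5 kcal/mol over the calculated value.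

And the far side of the step? Across it the calculation has a reaction energy of 0.4 kcal/mol in electronic energy between the separate, relaxed molecules of the two sides at M06-2X/def2-TZVP//B3LYP-D3(BJ)/def2-SVP in the gas phase.

Next I ask what kind of path this is. The path runs in one stage. The saddle point has a single imaginary frequency of 539i cm-1. The path is the exo one, and at the transition state the reacting atoms form a ring of six atoms.

I take the carbon-carbon bond now. The optimised structure has a C2-C9 distance of 1.93 Å at the transition state. The forecast of 2.05 Å for C2-C9 is 0.12 Å longer than the calculated value and counts as a hit. Its end point is a C2-C9 distance of 1.58 Å at the product end of the path.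

I turn to the carbon-oxygen bond. The optimised structure has a C4-O3 distance of 1.98 Å at the transition state. The forecast of 2.35 Å for C4-O3 is 0.37 Å longer than the calculated value. Its end point is a C4-O3 distance of 1.44 Å at the product end of the path.

Lengths are done. How far have the bonds come? For this question, charges are IAO charges and bond orders are Wiberg bond orders in the IAO basis, at B3LYP-D3(BJ)/def2-SVP. The bond order of C2-C9 at the transition state, 0.54, is larger than that of C4-O3, 0.38. The old ring bonds are moving too, with C5-C8 with a bond order of 1.62 at the transition state, C2-C5 with a bond order of 1.18 and C8-C4 with a bond order of 1.23. The carbonyl stands at C9-O3 with a bond order of 1.35.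

I check the flow of charge between the molecules. Partner A has given up 0.26 e of charge at the transition state, and partner B has taken up 0.26 e of charge at the transition state.

I finish with the progress of the new bonds. C2-C9 has covered 58% of the way to its product bond order at the transition state, and C4-O3 has covered 41% of the way to its product bond order. The two forming bonds have made 50% of their change in bond order on average. The step has a synchronicity of 0.83 at the transition state. The blind forecast that the transition state would be central holds: the transition state is central.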